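The groups on and next to the reacting atoms can be read directly from the structures as drawn: `C[C:6]#[N+:8][S-:5].C[C:9](C)=[CH:7]c1ccoc1>>C[C:6]1=[N:8][S:5][C@H:7](c2ccoc2)[C:9]1(C)C`. As drawn, from left to right, this step is a 1,3-dipolar cycloaddition of a nitrile sulfide to an alkene. The nitrile sulfide `C[C:6]#[N+:8][S-:5]` has a chain of three reacting atoms: C6 is triply bonded to N8, and N8 is singly bonded to S5. N8 carries a formal positive charge and S5 a formal negative one. C6 bears a methyl group as its one substituent, and S5 bears no substituent. The alkene `C[C:9](C)=[CH:7]c1ccoc1` has its double bond between C9 and C7. C9 carries two methyl groups and no hydrogen. These two groups are identical, so the double bond has no cis and trans forms as drawn. C7 carries one hydrogen and a furan ring, joined through a ring carbon that has no bond to the ring oxygen. Each molecule contributes two atoms to the new bonds: C6 and S5 from the nitrile sulfide, C9 and C7 from the alkene. N8 stands between C6 and S5 in the chain and takes no new bond. C6-C9 forms, joining the methyl-bearing carbon of the nitrile sulfide to the carbon with two methyl groups. S5-C7 forms, joining the sulfur to the carbon with the furan ring. C6-N8 drops from a triple to a double bond, and C9-C7 drops to a single bond. The nitrogen-sulfur bond is drawn single on both sides, and the furan ring carries no bond that changes. The product `C[C:6]1=[N:8][S:5][C@H:7](c2ccoc2)[C:9]1(C)C` contains a new five-membered ring in which sulfur and nitrogen are adjacent. The formal charges are absent from it. C9 now bears two methyl groups and two ring carbons, and C7 is a stereocentre bearing hydrogen, the furan ring, sulfur and C9. B3LYP-D3(BJ)/def2-SVP for energies, geometries and harmonic frequencies alike, ideal gases at 298.15 K and 1 atm each; in this class two molecules meet at the saddle point, and barriers count from the separated molecules. From electronic to Gibbs free energy a barrier adds three changes: zero-point energy, thermal enthalpy, and entropy times minus the temperature. The barrier goes from 9.2 kcal/mol in electronic energy to 22.2 kcal/mol in free energy: by +13.0 kcal/mol. Two molecules become one unit at the saddle point, so free motion turns into vibration: the entropy term alone comes to +12.6 kcal/mol. Four in five of 491 counted reactions of the class show a correction from +12.2 kcal/mol to +14.8 kcal/mol, median +13.3 kcal/mol; here it lies inside that range. Among these reactions a correction of +13.3 kcal/mol brought the electronic barrier to the one in free energy, within a margin of 1.5 kcal/mol, in at least four cases in five. 9.2 kcal/mol plus 13.3 kcal/mol makes 22.5 kcal/mol; computed: 22.2 kcal/mol; the gap, 0.3 kcal/mol, lies inside the margin.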